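Which bonds change in `[CH3:8][C:1][Br:7]>>[CH2:8]=[CH:1][Br:7]`, and what stands at the reacting atoms on each side?

The step drawn here, read from left to right, is a 1,2-shift of hydrogen in a singlet carbene.

The H8-C1 bond is new on the product side and the H8-C8 bond is gone: H8 passes from C8 to its neighbour C1. The reactant is a two-carbon carbene. Its C1 has two bonded partners, C8 and the bromine Br7, and carries no hydrogen. C8 there is a methyl carbon, bound to C1, H8 and two further hydrogens. The product is bromoethene, in which C8-C1 rises to a double bond. C1 in this alkene has three bonded partners, C8, Br7 and H8, and C8 is a methylene end with two hydrogens. Both molecules hold two carbons, three hydrogens and one bromine, which makes them isomers.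

The comparison is of electronic energies in the gas phase; the geometries come from B3LYP-D3(BJ)/def2-SVP and stay the same at both levels; reaction energies are differences between the reactant and the product, each at its lowest located minimum. The reaction energy of this step is -59.3 kcal/mol at B3LYP-D3(BJ)/def2-SVP, -57.7 kcal/mol at ωB97M-V/def2-TZVP: the reaction energy shifts by +1.6 kcal/mol. In this class, with 117 steps counted, the shift has a median of +3.7 kcal/mol, eight of ten from +2.6 kcal/mol to +5.4 kcal/mol; this step, one of those counted, lies under that span. For a further step in this class, add 3.7 kcal/mol to its reaction energy at B3LYP-D3(BJ)/def2-SVP to estimate the one at ωB97M-V/def2-TZVP; 1.7 kcal/mol is the margin, that span's farthest reach from its median; what the margin covers is the shift's spread among the counted steps, not the error of either level. This step by the rule: -59.3 kcal/mol plus 3.7 kcal/mol comes to -55.6 kcal/mol; the calculation at ωB97M-V/def2-TZVP has -57.7 kcal/mol; the difference, 2.1 kcal/mol, is outside the margin.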